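Let us put the two molecules on the board and begin where the forecaster began. On seeing them, the forecaster thought of a cycloaddition in which the two ends of one molecule would meet the double bond of the other in a ring of five atoms. The forecaster reasoned that the small ring's double bond should cost almost nothing to bend. It reasoned that a good deal of energy should be released on the way to the bicyclic product. From these two thoughts the forecaster concluded that the barrier above the complex should be low for a reaction of this kind, and that the transition state should come early. The forecaster pictured both new bonds as still long at that point, and it thought that the fragments would be only modestly distorted. The forecaster argued, mistakenly, that the ester group should make its neighbouring carbon the electrophilic end, when in a diazo compound that carbon is the nucleophilic end. It expected the alkene to engage that carbon more closely, so the carbon-carbon contact was guessed as the shorter one and the nitrogen-carbon contact as the longer one.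

Now we name things properly, so that we all point at the same atoms: partner A is `COC(=O)[CH:4]=[N+:9]=[N-:1]`, which bears N1, C4 and N9, and partner B is `[CH:2]1=[CH:6]C1`, which bears C2 and C6. The whole change, as drawn, is `COC(=O)[CH:4]=[N+:9]=[N-:1].C1[CH:6]=[CH:2]1>>COC(=O)[C@@H:4]1[N:9]=[N:1][C@@H:2]2C[C@H:6]12`. Reading the drawing, C4-C6 forms and N1-C2 forms, and the product is a five-membered ring with a nitrogen-nitrogen double bond, joined along one edge to the three-membered ring.

We start with the geometry at the saddle point. The optimised structure has a C4-C6 distance of 2.28 Å at the transition state. On this carbon-carbon contact, the forecast of 2.20 Å for C4-C6 is 0.08 Å shorter than the calculated value and counts as a hit. For the other contact we find an N1-C2 distance of 2.32 Å. The forecast of 2.50 Å for N1-C2 is 0.18 Å longer than the calculated value. For scale, the finished bonds show a C4-C6 distance of 1.52 Å at the product end of the path and an N1-C2 distance of 1.45 Å. The saddle point carries a single imaginary frequency of 468i cm-1, and the path runs in one stage.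

How far have the bonds come by then? We need a convention for that: the charges are IAO charges and the bond orders are of Wiberg's kind, in the IAO basis, at B3LYP-D3(BJ)/def2-SVP. By that count, the bond order of C4-C6 at the transition state, 0.29, and that of N1-C2, 0.26, are about the same. In terms of progress, on average the two forming bonds stand at 27% of their change in bond order at the transition state. Turning to where the saddle point lies along the path, the blind forecast that the transition state would be early holds: this is an early transition state.

What does it cost each molecule to reach that shape? Here we need energies, and the convention is this: unless something else is named, an energy here is an electronic energy at ωB97M-V/def2-TZVP on geometries from B3LYP-D3(BJ)/def2-SVP in the gas phase, and a barrier is counted from the complex of the two partners. Splitting the climb into its parts, the 16.2 kcal/mol of electronic energy to distort partner A, the 6.1 kcal/mol of electronic energy to distort partner B and the electronic interaction energy of -14.1 kcal/mol between them add up to the barrier of 8.2 kcal/mol in electronic energy above the separated molecules at B3LYP-D3(BJ)/def2-SVP in the gas phase. Between the two partners, the electronic distortion energy of partner A at B3LYP-D3(BJ)/def2-SVP in the gas phase, 16.2 kcal/mol, is larger than that of partner B, 6.1 kcal/mol.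

The far end of the path comes next: the calculation gives a -53.8 kcal/mol reaction energy in electronic energy between the minima at the two ends of the path at ωB97M-V/def2-TZVP//B3LYP-D3(BJ)/def2-SVP in the gas phase.

That leaves the height of the barrier itself, which we write in the last free corner of the board. From the complex, the climb comes out as a barrier in electronic energy above the complex of the two partners at ωB97M-V/def2-TZVP//B3LYP-D3(BJ)/def2-SVP in the gas phase that comes to 16.1 kcal/mol. Set against that number, the blind forecast of 9.0 kcal/mol for the barrier in electronic energy above the complex of the two partners at ωB97M-V/def2-TZVP//B3LYP-D3(BJ)/def2-SVP in the gas phase lies 7.1 kcal/mol under the calculated value.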